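What happens to the bonds in `N#CC[CH2:4][C:7][Cl:3]>>N#CC/[CH:4]=[CH:7]/[Cl:3]`, and how high is the barrier of this step?

H4-C7 has to form and H4-C4 has to break. As drawn, from left to right, this step is a 1,2-shift of hydrogen in a singlet carbene. C7 carries Cl3 and, as drawn, no hydrogen. C4 carries H4, a second hydrogen and a methylene group that bears the cyano group. In the same step C4-C7 rises to a double bond, whereas C7-Cl3 is drawn single on both sides. In the product C7 holds both the former H4 and Cl3.

H4 therefore has to travel between two neighbouring carbons. What motion carries it across, and how long are its two contacts on the way? The saddle point has a single imaginary frequency of 1164i cm-1. The optimised structure shows lengths of 1.32 Å for H4-C7 and 1.31 Å for H4-C4 at the transition state.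

The charges are IAO charges and the bond orders are of Wiberg's kind, in the IAO basis, at B3LYP-D3(BJ)/def2-SVP. On that footing, how far has each bond come? H4-C7 has covered 46% of the way to its product bond order at the transition state, and H4-C4 has covered 49% of the way to its product bond order. The saddle point has H4-C7 with a bond order of 0.46 and H4-C4 with a bond order of 0.45. What about the two bonds between the heavy atoms? The same structure has C4-C7 with a bond order of 1.47 and C7-Cl3 with a bond order of 1.10.

Where does the charge go while H4 travels? At C4 it runs from -0.25 e on C4 at the reactant end of the path to -0.10 e on C4 at the transition state. At C7 it runs from -0.15 e on C7 at the reactant end of the path to -0.27 e on C7 at the transition state.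

Where between the two ends does the saddle point lie, and does anything intervene on the way? This is a central transition state, and the path runs in one stage.

How high is the climb? Unless something else is named, an energy here is a free energy (low modes after Grimme, 1 M) at ωB97M-V/def2-TZVP on geometries from B3LYP-D3(BJ)/def2-SVP in the gas phase, and a barrier is counted from the minimum at the reactant end of the path. The calculation gives a barrier in free energy (low modes after Grimme, 1 M) above the minimum at the reactant end of the path at ωB97M-V/def2-TZVP//B3LYP-D3(BJ)/def2-SVP in the gas phase that comes to 9.9 kcal/mol. And where does the step end? The path closes with a reaction energy in free energy (low modes after Grimme, 1 M) between the minima at the two ends of the path at ωB97M-V/def2-TZVP//B3LYP-D3(BJ)/def2-SVP in the gas phase that comes to -55.1 kcal/mol.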